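What happens in this step, bond by bond, and how high is it?

Good question, and the drawing is the place to start: `C[N:2](C)[C@@:8]1(CC=O)[N:7]=[N:1]1>>C[N:2](C)[C:8]CC=O.[N:7]#[N:1]`. C8, N7 and N1 make up a three-membered ring, with a double bond between N7 and N1. C8 also carries two substituents: a dimethylamino group, attached through N2, and a methylene group leading on to an aldehyde group.

The step drawn here, read from left to right, is a loss of dinitrogen from a diazirine to a carbene.

Now read the two sides against each other. Two bonds break, C8-N7 and C8-N1, and the drawing shows no bond forming. N7 and N1 leave as dinitrogen, drawn with a triple bond, and C8 ends as the carbene carbon with N2 still on it. The aldehyde group is drawn unchanged on both sides.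

That leaves several open questions. How long are the two ring bonds at the transition state, and are they alike? What is happening there to the bond between the two nitrogens, and to the bond from C8 to the dimethylamino group? Does charge move on the ring atoms? How high is the step, and where does it end?

Take the lengths in turn. The reactant ring has C8-N7 at 1.48 Å at the reactant end of the path and C8-N1 at 1.46 Å. The saddle point shows C8-N7 at 1.61 Å and C8-N1 at 1.98 Å at the transition state.

Now for the bond orders: the charges are IAO charges and the bond orders are of Wiberg's kind, in the IAO basis, at B3LYP-D3(BJ)/def2-SVP. How far has each ring bond come? C8-N7 has made 11% of its change in bond order at the transition state, and C8-N1 has made 48% of its change in bond order. The optimised structure has a bond order of 0.80 for C8-N7 and a bond order of 0.50 for C8-N1. At the transition state, C8-N7 is less advanced than C8-N1, with a synchronicity of 0.38 at the transition state. On average the two breaking bonds stand at 30% of their change in bond order at the transition state, and the transition state is early. The path runs in one stage.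

Turn next to the two neighbouring bonds, N7-N1 and N2-C8. Here the calculation has a bond order of 2.19 for N7-N1 at the transition state and a bond order of 1.35 for N2-C8.

What about charge? The computed structures place 0.24 e on C8 at the reactant end of the path and 0.11 e on C8 at the transition state. For the nitrogen whose bond to carbon has changed more, the values are -0.09 e on N1 at the reactant end of the path and -0.19 e on N1 at the transition state.

Only now does the height come in. The level is ωB97M-V/def2-TZVP//B3LYP-D3(BJ)/def2-SVP in the gas phase and the energies are given in enthalpy, unless something else is named; a barrier is counted from the minimum at the reactant end of the path. The climb comes out as an 18.3 kcal/mol barrier in enthalpy above the minimum at the reactant end of the path at ωB97M-V/def2-TZVP//B3LYP-D3(BJ)/def2-SVP in the gas phase. For the whole step, the calculation has a reaction energy of -23.9 kcal/mol in enthalpy between the minima at the two ends of the path at ωB97M-V/def2-TZVP//B3LYP-D3(BJ)/def2-SVP in the gas phase.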